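In `CO/[N:4]=[C:9](\C)[C:5](=O)O>>CO/[N+:4]([C:5](=O)O)=[C-:9]\C` the bond to be made is C5-N4 and the bond to be broken is C5-C9. The steps classed with this one are steps that start from one molecule, taken from two public data sets and computed anew; they share one pattern of bonds with it: a carbon-nitrogen bond forms and a carbon-carbon bond breaks. The sorting looks at the changing bonds and at which of them share an atom, at nothing beyond in the molecule; the members hold up to 10 non-hydrogen atoms. The reactant is an oxime ether of a carboxylic acid and carries no formal charge. A methyl group on oxygen forms the methoxy group, whose oxygen is attached to N4, and N4 is joined by a double bond to C9. C9 carries a methyl group and the carboxyl carbon C5, and C5 carries a carbonyl oxygen and a hydroxyl group. N4 and C5 are both neighbours of C9, and the two changing bonds share C5. The carboxyl group passes from C9 to N4 as one unit, attached through C5 on both sides of the reaction. Counted in non-hydrogen neighbours, N4 goes from two to three and C9 from three to two. In the product, N4 bears the carboxyl group, the methoxy oxygen and the double bond to C9, and it has a formal positive charge. C9 bears the methyl group beside that double bond and has a formal negative charge, and the new pair of charges on adjacent atoms leaves the molecule neutral. Counted from the minimum at the reactant end of the path: electronic energies, gas phase, geometries from B3LYP-D3(BJ)/def2-SVP throughout. This step's barrier is 70.9 kcal/mol at B3LYP-D3(BJ)/def2-SVP and 69.7 kcal/mol at ωB97M-V/def2-TZVP: it moves by -1.2 kcal/mol. In its class, 297 steps computed alike, the same change comes to -1.9 kcal/mol in the median and to between -5.2 kcal/mol and +5.7 kcal/mol in eight of ten: this step lies inside that span. Here the allowance outweighs the class's median move, -1.9 kcal/mol; for a next step of this class computed alike, add the class's median to its barrier at B3LYP-D3(BJ)/def2-SVP and allow 7.6 kcal/mol either way for the barrier at ωB97M-V/def2-TZVP: in the class itself that held for eight of ten or more of the steps. Taken as it is, this step's barrier at B3LYP-D3(BJ)/def2-SVP misses the one at ωB97M-V/def2-TZVP by 1.2 kcal/mol; adding the median gives 69.0 kcal/mol and leaves 0.7 kcal/mol: within the allowance. This step belongs to the 297 steps counted.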